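Student: When this substituted pyrrole closes up into a bicyclic product, what happens along the way, and how high is the climb?

Let us begin at the reactant end, with every bond still as drawn. The starting molecule is `C[c:2]1[nH][cH:8][c:3](N)[c:6]1O`, a five-membered ring holding one nitrogen. C2 carries a methyl group and is bonded to the ring nitrogen on one side and to C6 on the other. C6 bears the hydroxyl group, C3 bears the amino group, and C8 carries a hydrogen and is bonded to the nitrogen in turn. C2 and C8 are thus the two carbons flanking the nitrogen, and they share no bond with each other.

The product is `C[C:2]12N[CH:8]1[C:3](N)=[C:6]2O`. Here C2-C8 forms as a new bond across the ring. With the nitrogen, these two carbons now make a three-membered ring, and with C3 and C6 they make a four-membered ring, the two rings sharing the new bond. The remaining carbon framework rearranges in the drawing as well: C6-C2 drops to a single bond, C3-C8 drops to a single bond, and C6-C3 rises to a double bond.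

That leaves several things open. How long is the gap between the two carbons where the bond changes set in, and what is the energy there? Where along the path does the transition state lie? How high is the barrier?

Two conventions are needed to read the numbers. On energies: unless something else is named, an energy here is an electronic energy at B3LYP-D3(BJ)/def2-SVP in the gas phase, and a barrier is counted from the minimum at the reactant end of the path. On bonding: by bond order is meant the Wiberg bond order in the IAO basis, by charge the IAO charge.

Now walk the path. The thing to look at is the distance between the two carbons next to the nitrogen, along with the bond order between them. Near the start of the stretch, the calculation finds that at 2% of the stretch of the path in which the bonds change the electronic energy at B3LYP-D3(BJ)/def2-SVP in the gas phase is 91.8 kcal/mol above the minimum at the reactant end of the path, with C2-C8 at 2.15 Å (bond order 0.19).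

Next, keep your eye on the same pair of atoms and ask where the top of the profile is. In the computed path, the transition state lies at 31% of the stretch of the path in which the bonds change. Is that a position near one end? Judged by how far the bond changes have come, the transition state is central. At that place the same contact is what to read: at 31% of the stretch of the path in which the bonds change the electronic energy at B3LYP-D3(BJ)/def2-SVP in the gas phase is 95.3 kcal/mol above the minimum at the reactant end of the path, with C2-C8 at 2.00 Å (bond order 0.50).

You also asked whether the molecule pauses anywhere between the two ends. According to the computed profile, the path has a single stage.

Finally, the height itself. The path's own top corresponds to a barrier of 95.3 kcal/mol in electronic energy above the minimum at the reactant end of the path at B3LYP-D3(BJ)/def2-SVP in the gas phase. Energies recomputed on the same geometries give a barrier of 92.9 kcal/mol in electronic energy above the minimum at the reactant end of the path at ωB97M-V/def2-TZVP//B3LYP-D3(BJ)/def2-SVP in the gas phase.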